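What did the forecaster have to go on? Only the drawing of the ring `C[C:2]1(C)[N:9]=[N:4][N:1]=[CH:5]1`, the drawing of the open chain `C[C:2](C)=[CH:5][N:1]=[N+:4]=[N-:9]`, the list of bonds that change, and the method. It had no energy, no geometry, no bond order. Everything it said about the saddle point had to be argued from two drawings.

What can anyone read off those drawings? The reactant is a five-membered ring in which C2 carries two methyl groups and is bonded to N9 on one side and to C5 on the other. C2-N9 breaks, and the ring is open. C2-C5 and N4-N1 rise to double bonds, and C5-N1 drops to a single bond. The three nitrogen atoms N1, N4 and N9 stay linked, and in the product N4 is drawn with a positive formal charge and N9 with a negative one.

How did the forecaster get from there to its figures? The forecaster pictured a ring opening in which the electrons of C2-N9 and of the two double bonds shift around the ring. It reasoned that the cost of the climb would be the loss of the sigma bond, and that growing pi bonding along the carbon pair and the nitrogen chain would pay part of it back. The forecaster judged that openings of this kind should go on mild heating, and it guessed its barrier from that. For the breaking bond it expected a distance stretched beyond an ordinary single bond, with the atoms not yet parted. The forecaster assumed that the reaction would release some energy and that the electrons would reorganise over the whole ring, so it expected a central transition state.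

What has to be known to begin with? Whether there is a single saddle point between ring and chain. In the calculation the path runs in one stage, and the saddle point, where the reacting atoms form a ring of five atoms, has a single imaginary frequency of 434i cm-1.

How high does it lie? An energy needs its convention: the level is B3LYP-D3(BJ)/def2-SVP in the gas phase and the energies are given in electronic energy, unless something else is named; a barrier is counted from the minimum at the reactant end of the path. The optimised structures yield a 39.3 kcal/mol barrier in electronic energy above the minimum at the reactant end of the path at B3LYP-D3(BJ)/def2-SVP in the gas phase. On the height, the blind forecast of 27.0 kcal/mol for the barrier in electronic energy above the minimum at the reactant end of the path at B3LYP-D3(BJ)/def2-SVP in the gas phase lies 12.3 kcal/mol under the calculated value. The two ends of the path are related by a reaction energy in electronic energy between the minima at the two ends of the path at B3LYP-D3(BJ)/def2-SVP in the gas phase that comes to 0.3 kcal/mol.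

How long is the breaking bond? The ring starts with a C2-N9 distance of 1.48 Å at the reactant end of the path, and the saddle point shows a C2-N9 distance of 2.35 Å at the transition state. The forecast of 2.15 Å for C2-N9 is 0.20 Å shorter than the calculated value.

How much bonding remains at that distance? For what comes next, bond orders are Wiberg bond orders in the IAO basis and charges are IAO charges. The saddle point keeps a bond order of 0.37 for C2-N9 at the transition state, and C2-N9 stands at 67% of its change in bond order. Along the carbon side there are a bond order of 1.37 for C2-C5 and a bond order of 1.47 for C5-N1. In the nitrogen chain the computed values are a bond order of 2.19 for N9-N4 and a bond order of 1.20 for N4-N1. Where on the path does that place the saddle point? As to its position, the blind forecast that the transition state would be central does not hold: the transition state is late. With the geometries unchanged, a better level, ωB97M-V/def2-TZVP, gives this step a barrier of 49.3 kcal/mol and a reaction energy of +13.0 kcal/mol.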